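How far does the barrier of a step like this move between two kinds of calculation, and what do I allow for on the next one?

Read the drawing with the groups at the reacting atoms in view: `N/[N:3]=[CH:5]\N.C[C:7](=O)[OH:4]>>C[C:7](=O)[N:3](N)[CH:5](N)[OH:4]`. A carbon-nitrogen bond forms, a carbon-oxygen bond forms, a carbon-oxygen bond breaks and a carbon-nitrogen double bond becomes a single bond: this pattern the step shares with the other members of its class, steps that start from two molecules, all from a public data set, all recomputed alike. The class takes in which changing bonds share an atom and leaves out all else in a structure; in size the members go up to 10 non-hydrogen atoms.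

Take the nitrogen partner. C5 carries one hydrogen and an amino group, and a double bond joins it to N3, which carries another amino group. The other partner is acetic acid: C7 is its carboxyl carbon, with a methyl group and a carbonyl oxygen on it, and O4 is its hydroxyl oxygen, carrying its hydrogen. N3-C7 is a new bond, reaching from the imine nitrogen to the carboxyl carbon. C7-O4 breaks, and O4 with its hydrogen ends up on the other carbon: C5-O4 is another new bond. C5-N3 drops to a single bond. At the saddle point the reacting atoms N3, C5, O4 and C7 form a ring of four atoms. In the product N3 bears an acetyl group built on C7, an amino group and C5, and C5 bears a hydroxyl group, an amino group, one hydrogen and N3.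

Counted from the separated molecules: electronic energies, gas phase, geometries from B3LYP-D3(BJ)/def2-SVP throughout. 36.1 kcal/mol at B3LYP/def2-SVP, 30.4 kcal/mol at B3LYP-D3(BJ)/def2-SVP: this step's barrier moves by -5.7 kcal/mol between the two. The class's own record, 70 steps computed alike: a median move of -5.7 kcal/mol, eight of ten from -7.2 kcal/mol to -4.4 kcal/mol: this step lies inside that span. For a next step of this class computed alike, add the class's median to its barrier at B3LYP/def2-SVP and allow 1.5 kcal/mol either way for the barrier at B3LYP-D3(BJ)/def2-SVP: the sum lay that near in eight of ten or more of the steps counted. This step's own barriers, 36.1 kcal/mol at B3LYP/def2-SVP and 30.4 kcal/mol at B3LYP-D3(BJ)/def2-SVP, differ by 5.7 kcal/mol; the class's median added gives a sum of 30.4 kcal/mol, 0.0 kcal/mol away: within the allowance. This step belongs to the 70 steps counted.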